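On the left of `O=c1o[cH:1][cH:7][cH:6][cH:3]1.COC[C:4](C)=[CH2:9]>>COC[C@@:4]1(C)[C@H:3]2C(=O)O[C@H:1]([CH:7]=[CH:6]2)[CH2:9]1`, the ring carbon C3 stands next to the carbonyl carbon and the ring carbon C1 next to the ring oxygen, each with one hydrogen, while C4 carries a methyl group and a methoxymethyl group and C9 is a methylene end. The step drawn here, read from left to right, is a Diels-Alder reaction of a 2-pyrone with an alkene. The pyrone `O=c1[cH:3][cH:6][cH:7][cH:1]o1` is a six-membered ring of one oxygen and five carbons, one of these the carbonyl carbon. Its partner `[CH2:9]=[C:4](C)COC` is an alkene with C4-C9 as its double bond. The product `COC[C@:4]1(C)[CH2:9][C@H:1]2[CH:7]=[CH:6][C@@H:3]1C(=O)O2` is bicyclic: C1 and C3 are bridgeheads linked by three two-atom bridges, namely C7 and C6, C9 and C4, and the ester oxygen with the carbonyl carbon. Two bonds form, C3-C4 and C1-C9, and no bond breaks as drawn. C4-C9, C3-C6 and C7-C1 each drop to a single bond, and C6-C7 rises to a double bond. On the product side, C4 is bonded to four carbons: C3, C9, the methyl carbon and the methylene carbon of the methoxymethyl group. C9 is a ring methylene between C1 and C4. C1, C3 and C4 are drawn as stereocentres. All energies are electronic energies in the gas phase; reaction energies are differences between the separate, relaxed molecules of the two sides; the geometries come from B3LYP-D3(BJ)/def2-SVP and stay the same at both levels. This step's reaction energy is -27.5 kcal/mol at M06-2X/def2-TZVP and -31.4 kcal/mol at ωB97M-V/def2-TZVP; the shift is -3.9 kcal/mol. Among the 317 steps counted for this class, shifts run from -4.7 kcal/mol to -3.5 kcal/mol in eight cases of ten, with a median of -4.1 kcal/mol; among those counted, this step lies inside that span. With a further step of this class in hand, its reaction energy at M06-2X/def2-TZVP less 4.1 kcal/mol stands for the one at ωB97M-V/def2-TZVP, allowing 0.6 kcal/mol, that span's farthest reach from its median; such a margin covers the move from one level to the other and says nothing of the error left at the second. Applied to this step, the rule turns -27.5 kcal/mol into -31.6 kcal/mol (less 4.1 kcal/mol), against -31.4 kcal/mol at ωB97M-V/def2-TZVP, 0.2 kcal/mol away, inside the margin.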